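`C[SiH:4](C)[CH2:3][CH:2]=[O:5]>>C[SiH:4](C)[O:5][CH:2]=[CH2:3]`

`C[SiH:4](C)[CH2:3][C:2](c1cccc(C#N)c1)=[O:5]>>C[SiH:4](C)[O:5][C:2](c1cccc(C#N)c1)=[CH2:3]`

As drawn, from left to right, either reaction is a 1,3-shift of a silyl group from carbon to oxygen.

One group is swapped between the two drawings, and it stands on C2: the hydrogen member has a hydrogen there, and the 3-cyanophenyl member has a benzene ring that joins C2 and carries a cyano group at the meta position to that join. The hydrogen member starts from an aldehyde, the 3-cyanophenyl member from an aryl ketone. In both, C2 is the carbonyl carbon, double-bonded to O5 and single-bonded to the methylene carbon C3. C3 also carries Si4, a silicon that holds two methyl groups and one hydrogen of its own, and these stay on the silicon throughout. The bond changes are the same in both members: Si4-C3 breaks and Si4-O5 forms, C2-O5 drops to a single bond, and C3-C2 rises to a double bond. C2 is an end of neither the bond that forms nor the bond that breaks. It stands next to C3 and O5, the two atoms that exchange the silicon. The products are silyl enol ethers, with O5 now bridging C2 and Si4 and C3 a terminal methylene.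

The kind of energy and the medium stay the same throughout: electronic energy, in the gas phase; two barriers that lie 1.0 kcal/mol or less apart count as too close to call; each structure is the one optimised at B3LYP-D3(BJ)/def2-SVP, whatever the level of its energy; both members' barriers are counted from the reactant at its lowest located minimum. At B3LYP-D3(BJ)/def2-SVP, the hydrogen member has a barrier of 35.0 kcal/mol and the 3-cyanophenyl member one of 33.9 kcal/mol; the gap is 1.1 kcal/mol, and the lower barrier is the 3-cyanophenyl member's. At B3LYP-D3(BJ)/def2-TZVP the calculation gives 33.9 kcal/mol for the hydrogen member and 32.3 kcal/mol for the 3-cyanophenyl member; between the two lies a gap of 1.6 kcal/mol, the 3-cyanophenyl member being the lower. The change from B3LYP-D3(BJ)/def2-SVP to B3LYP-D3(BJ)/def2-TZVP moves the hydrogen member's barrier by -1.1 kcal/mol and the 3-cyanophenyl member's by -1.6 kcal/mol; with its sign, as the 3-cyanophenyl member's barrier less the hydrogen member's, the gap reads -1.1 kcal/mol and then -1.6 kcal/mol: a move of 0.5 kcal/mol. Across 196 counted pairs of 185 reactions in this class, the median size of a barrier's move is 1.6 kcal/mol, that of a gap's move 0.4 kcal/mol; 0.7 kcal/mol or less is the move of eight gaps in ten; where the gap is called at B3LYP-D3(BJ)/def2-SVP, in 127 pairs, the order holds at B3LYP-D3(BJ)/def2-TZVP in 115, turns in none and is too close to call in 12; the count takes in this pair too. Should a further pair of this class come up, the gap at B3LYP-D3(BJ)/def2-SVP stands for the gap at B3LYP-D3(BJ)/def2-TZVP, give or take 0.7 kcal/mol in eight cases of ten; against a gap's 0.4 kcal/mol, a barrier's own median move is 1.6 kcal/mol: twice as much or more; how true either level is lies outside these numbers. Worked on this pair: a move of 0.5 kcal/mol, within the allowance of 0.7 kcal/mol; the 3-cyanophenyl member has the lower barrier at B3LYP-D3(BJ)/def2-SVP and at B3LYP-D3(BJ)/def2-TZVP alike: the order holds.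

How often such an estimate holds was counted on some computed cases of the class; for further cases it may hold less often.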